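The reactant `C[C:8]1=[CH:9][C:5](=O)[NH:6]1` is a four-membered ring made of N6, C5, C9 and C8. C5 carries the carbonyl oxygen and sits between N6, which bears a hydrogen, and C9, which bears a hydrogen as well. C8 carries the methyl group, is drawn with a double bond to C9, and is joined to N6. The products are `C[C:8]#[CH:9]` and `O=[C:5]=[NH:6]`. Reading one side against the other, the ring comes apart at two opposite edges: C5-C9 breaks and N6-C8 breaks. Of the two edges that stay, C8-C9 rises to a triple bond as drawn, and N6-C5 rises to a double bond. The methyl group and the carbonyl oxygen keep their places on C8 and C5 throughout. At the saddle point the reacting atoms form a ring of four atoms, C5, N6, C8 and C9.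

The saddle point and the minima on both sides of it were optimised at B3LYP-D3(BJ)/def2-SVP in the gas phase; each other level enters as a single point on those geometries. Two questions are open. How high is the barrier for splitting the ring? How does that number differ from one level to another for this saddle point? For the energies one convention applies: what follows is electronic energy at B3LYP-D3(BJ)/def2-SVP in the gas phase wherever nothing else is named, with each barrier counted from the minimum at the reactant end of the path.

The shifts come ahead of the barriers, beginning with the dispersion term of the geometry's own level: at B3LYP-D3(BJ)/def2-SVP, in electronic energy, the D3(BJ) dispersion term moves the barrier, counted from the minimum at the reactant end of the path, by 0.5 kcal/mol, which counts as about the same. Then comes the level with the other name and the other basis set: set against B3LYP-D3(BJ)/def2-SVP, ωB97M-V/def2-TZVP//B3LYP-D3(BJ)/def2-SVP raises the barrier, counted from the minimum at the reactant end of the path, by 2.7 kcal/mol, both in electronic energy in the gas phase.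

The barriers themselves are set side by side: with the saddle point and the minima on both sides kept as optimised at B3LYP-D3(BJ)/def2-SVP, the barrier in electronic energy above the minimum at the reactant end of the path in the gas phase comes to 51.2 kcal/mol at B3LYP-D3(BJ)/def2-SVP, 51.6 kcal/mol at B3LYP/def2-SVP and 53.9 kcal/mol at ωB97M-V/def2-TZVP.

What does the splitting cost between the two ends of the path? The geometry's own level yields a reaction energy of 9.0 kcal/mol in electronic energy between the minima at the two ends of the path at B3LYP-D3(BJ)/def2-SVP in the gas phase. With the dispersion term left out, the calculation finds a reaction energy of 7.9 kcal/mol in electronic energy between the minima at the two ends of the path at B3LYP/def2-SVP//B3LYP-D3(BJ)/def2-SVP in the gas phase. The remaining single point gives a reaction energy of 8.6 kcal/mol in electronic energy between the minima at the two ends of the path at ωB97M-V/def2-TZVP//B3LYP-D3(BJ)/def2-SVP in the gas phase.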